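`COC(=O)[CH2:3][C:1]1([N+:4](=[O:8])[O-:9])CCCC1`

H3-C3 has to break. C1-N4 has to break. H3-O9 has to form. That makes two bonds lost and one new bond, and I want them in front of me as drawn: `COC(=O)[CH2:3][C:1]1([N+:4](=[O:8])[O-:9])CCCC1>>COC(=O)[CH:3]=[C:1]1CCCC1.[N:4](=[O:8])[OH:9]`. As drawn, from left to right, this step is a five-centre loss of nitrous acid from a nitroalkane.

Now I read the left side atom by atom. C1 is a member of a saturated five-membered carbon ring. C1 carries the nitro group through N4. C1 also carries C3, and C3 carries the ester group. H3 stands on C3. O8 and O9 are the two oxygens on N4. N4 bears the formal positive charge and O9 the formal negative one. On the right side the ring and the ester group are still there. C3-C1 rises to a double bond. N4 has left with O8 and O9, and the former H3 now stands on O9. So H3 has to pass from C3 to O9, and N4 has to part from C1. C3 and C1 are neighbours, so the two bonds that break stand on adjacent carbons.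

I fix my terms now. Unless something else is named, barriers are counted from the minimum at the reactant end of the path and given in electronic energy, in the gas phase, at B3LYP-D3(BJ)/def2-SVP. Bond orders are Wiberg bond orders in the IAO basis and charges are IAO charges.

I watch three bonds from here on: H3-O9, H3-C3 and C1-N4. 23% of the way along the stretch of the path in which the bonds change, the electronic energy at B3LYP-D3(BJ)/def2-SVP in the gas phase lies 18.5 kcal/mol above the minimum at the reactant end of the path; H3-O9 measures 1.95 Å (bond order 0.04), H3-C3 measures 1.10 Å (0.86), C1-N4 measures 1.87 Å (0.62).

Where does the transition state lie? The transition state lies at 73% of the stretch of the path in which the bonds change. Judged by how far the bond changes have come, the transition state is late.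

How high is it? The calculation gives a barrier that comes to 37.9 kcal/mol in electronic energy above the minimum at the reactant end of the path at B3LYP-D3(BJ)/def2-SVP in the gas phase. Beside it I set a barrier that comes to 41.6 kcal/mol in electronic energy above the minimum at the reactant end of the path at ωB97M-V/def2-TZVP//B3LYP-D3(BJ)/def2-SVP in the gas phase.

I commit to the shape of the path next. Along the path the bonds change in one stage.

Do H3-C3 and H3-O9 change one after the other, or together? Along the path H3-C3 and H3-O9 change together.

Where does each of the two reach the middle of its change? H3-C3 has made half of its change by 71% of the stretch of the path in which the bonds change, and H3-O9 has made half of its change by 72% of that stretch.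

And C1-N4, the other bond that breaks? C1-N4 has made half of its change by 56% of that stretch.

Past the saddle point I look at O9, H3 and N4 again. 100% of the way along the stretch of the path in which the bonds change, the electronic energy at B3LYP-D3(BJ)/def2-SVP in the gas phase lies 25.9 kcal/mol above the minimum at the reactant end of the path; H3-O9 measures 0.99 Å (bond order 0.76), H3-C3 measures 1.88 Å (0.07), C1-N4 measures 2.38 Å (0.06). At 100% of that stretch the path is not yet at its end: the energy there lies 10.7 kcal/mol above the minimum at the product end of the path. The step as drawn has a reaction energy that comes to 15.2 kcal/mol in electronic energy between the minima at the two ends of the path at B3LYP-D3(BJ)/def2-SVP in the gas phase.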